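Let us begin with what the forecaster could see and what it could not. It had the structures, the bonds that change, the level of theory and the medium. It had none of the calculated numbers. You have the same view now: `Fc1cccc([C:8]#[N+:5][O-:3])c1.CO[C:1]#[CH:4]>>CO[c:1]1[o:3][n:5][c:8](-c2cccc(F)c2)[cH:4]1`. The step drawn here, read from left to right, is a 1,3-dipolar cycloaddition of a nitrile oxide to an alkyne. Partner A is `[O-:3][N+:5]#[C:8]c1cccc(F)c1`, which bears O3, N5 and C8, and partner B is `[CH:4]#[C:1]OC`, which bears C1 and C4.

What can you read off the drawing? In partner A, C8 carries the fluorophenyl ring and is triple-bonded to N5, and N5 bears O3. In partner B, C1 carries the methoxy group, while C4 is the alkyne carbon with the hydrogen. Two bonds form, C8-C4 and O3-C1. The product is a five-membered ring made of C1, O3, N5, C8 and C4, with the methoxy group on C1 and the fluorophenyl ring on C8.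

How would someone reason from here with no computer at hand? The forecaster reasoned that the methoxy group on C1 would push electrons into the alkyne and would place the biggest orbital coefficient on C4. The forecaster judged C8 to be the electrophilic end of the dipole and O3 to be its nucleophilic end. From that, one would expect C8-C4 to be the shorter forming bond at the transition state and O3-C1 to stay much longer. The forecaster guessed a length for each of them. The forecaster reasoned that the donor on C1 would narrow the frontier gap, and it expected that to keep the barrier above the complex down. The forecaster concluded that the transition state should be early, since the reaction should be strongly exothermic and the dipole should start out linear.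

What does the calculation have to say? Start with the saddle point itself, which has a single imaginary frequency of 402i cm-1. What moves in that mode? Of the stretching of the two forming bonds in the imaginary mode, C8-C4 makes up 76%.

Now take the carbon-carbon contact. The optimised structure has C8-C4 at 2.17 Å at the transition state, and the forecast of 2.15 Å for C8-C4 turned out 0.02 Å too short, which counts as a hit. How does that compare with the finished bond? The path ends with C8-C4 at 1.43 Å at the product end of the path.

And the carbon-oxygen contact? The same geometry carries O3-C1 at 2.70 Å at the transition state, and the forecast of 2.55 Å for O3-C1 turned out 0.15 Å too short, which counts as a hit. At the close of the path stands O3-C1 at 1.34 Å at the product end of the path.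

Lengths are one yardstick, and you will want a second. Here is the scale we use: bond orders are Wiberg bond orders in the IAO basis and charges are IAO charges, at B3LYP-D3(BJ)/def2-SVP. On that scale, the saddle point has a C8-C4 bond order of 0.28 at the transition state and an O3-C1 bond order of 0.12. For the bonds already present in the partners, the calculation has an N5-O3 bond order of 1.40, a C8-N5 bond order of 2.08 and a C4-C1 bond order of 2.47.

How far along the road to the product does that put the new bonds? C8-C4 has covered 22% of the way to its product bond order at the transition state, and O3-C1 has covered 11% of the way to its product bond order. On average the two forming bonds stand at 17% of their change in bond order. The blind forecast that the transition state would be early holds: this is an early transition state. The saddle point also carries a synchronicity of 0.65 at the transition state. Over the whole path, along the path C8-C4 changes before O3-C1, and the path runs in one stage.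

That leaves the question of height. What follows is electronic energy at ωB97M-V/def2-TZVP on geometries from B3LYP-D3(BJ)/def2-SVP in the gas phase, with each barrier counted from the complex of the two partners, wherever nothing else is named. What does it cost to bend each partner into shape? Partner A demands 15.7 kcal/mol of electronic energy to distort partner A into its transition-state shape at B3LYP-D3(BJ)/def2-SVP in the gas phase. Partner B asks for 5.5 kcal/mol of electronic energy to distort partner B into its transition-state shape at B3LYP-D3(BJ)/def2-SVP in the gas phase. What comes back once they touch? The two meet with an electronic interaction energy of -13.3 kcal/mol between the two distorted partners at the transition state at B3LYP-D3(BJ)/def2-SVP in the gas phase. The 15.7 kcal/mol of electronic energy to distort partner A, the 5.5 kcal/mol of electronic energy to distort partner B and the electronic interaction energy of -13.3 kcal/mol between them add up to the barrier of 7.9 kcal/mol in electronic energy above the separated molecules at B3LYP-D3(BJ)/def2-SVP in the gas phase.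

Between the two ends of the step lies a -90.0 kcal/mol reaction energy at ωB97M-V/def2-TZVP//B3LYP-D3(BJ)/def2-SVP in the gas phase, in electronic energy, between the minima at the two ends of the path. And how high is the climb from the complex? The calculation gives an 18.6 kcal/mol barrier at ωB97M-V/def2-TZVP//B3LYP-D3(BJ)/def2-SVP in the gas phase, in electronic energy, above the complex of the two partners. The blind forecast of 13.0 kcal/mol for the barrier in electronic energy above the complex of the two partners at ωB97M-V/def2-TZVP//B3LYP-D3(BJ)/def2-SVP in the gas phase turned out 5.6 kcal/mol too low.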